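`C[C:2](=[CH:1]/N)/[CH:5]=[C:9](\C)O`

The ring of four atoms in which the bonds change at the saddle point, C1, C2, C9 and C5, belongs to the reaction `C[C:2](=[CH:1]/N)/[CH:5]=[C:9](\C)O>>C[C:2]12[CH:1](N)[CH:5]1[C:9]2(C)O`. This step is classed by the bonds that change in it: two carbon-carbon bonds form and two carbon-carbon double bonds become single bonds; the other members are steps that start from one molecule, taken from a public data set and computed anew, that share this pattern. The sorting looks at the changing bonds and at which of them share an atom, at nothing beyond in the molecule; the members hold up to 9 non-hydrogen atoms. The reactant is an open-chain diene whose four carbons run C1, C2, C5, C9, with one double bond at each end of that chain. C1 carries an amino group and one hydrogen. C2 carries a methyl group, and C5 carries one hydrogen. C9 carries a methyl group and a hydroxyl group. C9-C2 forms and C5-C1 forms, and each of these new bonds joins a chain end to the inner carbon two places along. C2-C1 drops to a single bond, and C9-C5 drops to a single bond. The product is an isomer of the reactant, a bicyclobutane: C1, C2 and C5 make up one three-membered ring, C9, C2 and C5 the other, and the two rings share C2 and C5. C2 now bears three ring bonds and its methyl group, and C5 three ring bonds and its hydrogen. C1 bears two ring bonds, its amino group and its hydrogen, and C9 two ring bonds, its methyl group and its hydroxyl group. B3LYP-D3(BJ)/def2-SVP, gas phase, for energies, geometries and harmonic frequencies alike; in this class one molecule passes through the saddle point, and both barriers count from the minimum at the reactant end of the path. The zero-point energy is the vibrational energy left at absolute zero; the saddle point's share less the starting point's is added to the electronic barrier. This step's barrier is 75.2 kcal/mol in electronic energy and 73.3 kcal/mol with zero-point energy: a correction of -1.9 kcal/mol. Among 45 steps of this class the correction runs from -2.5 kcal/mol to -0.2 kcal/mol in four cases of five, with -1.7 kcal/mol as its median; the step told here lies inside that range. To estimate a further step of this class, take 1.7 kcal/mol off its electronic barrier and expect to be within 1.5 kcal/mol, as for at least four in five counted steps. 75.2 kcal/mol less 1.7 kcal/mol leaves 73.5 kcal/mol; computed: 73.3 kcal/mol; the gap, 0.2 kcal/mol, lies inside the margin.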